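Which bonds change in this step, and what does its barrier tell me about a next step of its class?

Start with the drawing: `C[Se@@:9](=[O:1])[C:2](C)(C)[CH2:3]C#N>>C[Se:9][OH:1].C[C:2](C)=[CH:3]C#N`. As drawn, from left to right, this step is a selenoxide syn elimination.

Selenium, Se9, carries a methyl group, a doubly bonded oxygen, O1, and the carbon C2. C2 bears two methyl groups and is joined to C3. C3 bears the cyano group and two hydrogens, one of them H3.

Three drawn bonds change in this step: H3-C3 breaks, H3-O1 forms and C2-Se9 breaks. Se9-O1 drops to a single bond, and C3-C2 rises to a double bond, which leaves C3 with one hydrogen beside its cyano group. The selenium fragment parts as a molecule of its own: Se9 keeps its methyl group and now bears O1 with the former H3 on it.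

On geometries from B3LYP-D3(BJ)/def2-SVP throughout: electronic energies in the gas phase, with barriers from the reactant at its lowest located minimum. This step's barrier is 11.3 kcal/mol at B3LYP/def2-SVP and 11.9 kcal/mol at B3LYP-D3(BJ)/def2-SVP: it moves by +0.6 kcal/mol. The median move among 151 steps of its class computed alike is +0.8 kcal/mol; eight of ten of those steps lie between +0.1 kcal/mol and +1.9 kcal/mol: this step lies inside that span. Here the allowance outweighs the class's median move, +0.8 kcal/mol; the barrier at B3LYP-D3(BJ)/def2-SVP of a next step computed alike is estimated by its barrier at B3LYP/def2-SVP with the class's median added, give or take 1.1 kcal/mol: eight of ten or more of the steps counted came within the allowance. 0.6 kcal/mol is this step's miss with nothing added, 0.2 kcal/mol its miss with the median added (11.3 kcal/mol gives 12.1 kcal/mol, against 11.9 kcal/mol at B3LYP-D3(BJ)/def2-SVP); the second is within the allowance. The 151 steps counted include this step.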